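`C[C@H:2]1[C:7](=[O:5])[CH2:4][CH:9]=[C:6]1c1ccccc1F`

The forecaster thought at once of the carbonyl carbon C7 and its two ring bonds. The reaction as drawn is `C[C@H:2]1[C:7](=[O:5])[CH2:4][CH:9]=[C:6]1c1ccccc1F>>C/[CH:2]=[C:6](\c1ccccc1F)[CH:9]=[CH2:4].[C-:7]#[O+:5]`. The step drawn here, read from left to right, is a cheletropic loss of carbon monoxide from a cyclic ketone to a diene. The ketone `C[C@H:2]1[C:7](=[O:5])[CH2:4][CH:9]=[C:6]1c1ccccc1F` is a five-membered ring. C7 carries O5 and is bonded to C2 and C4. C2 bears a methyl group and one hydrogen and is bonded to C6. C6 carries the fluorophenyl ring and is double-bonded to C9. C4 is a methylene group bonded to C9, and C9 bears only a hydrogen beyond its ring bonds. Two bonds break, C2-C7 and C4-C7, and C7 leaves with O5 as carbon monoxide, `[C-]#[O+]`. The four remaining ring carbons stay behind as the diene `[CH2:4]=[CH:9]/[C:6](=[CH:2]/C)c1ccccc1F`: C2-C6 rises to a double bond, C9-C4 rises to a double bond, and C6-C9 drops to a single bond.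

The forecaster pictured both ring bonds of C7 breaking in one event. It reasoned that two strong carbon-carbon single bonds would have to stretch before anything was repaid. The repayment was expected from the new conjugation and from the triple bond of the monoxide. The aryl conjugation and the methyl group should trim the barrier of an unactivated ring. The release of a small molecule should trim the free energy of activation a little further. The forecaster concluded that these effects would fix the barrier. On the lengths, the forecaster reasoned that the two ends of the ring would differ. The forecaster mistakenly thought that electron deficiency and radical character developing at C2 should spread through C6 into the aryl ring as well as the new diene, but C6 is the middle carbon of an allyl unit, so it is C9, not the aryl ring, that shares them with C2. The methyl group should add further stabilisation there. On that mistaken view of the aryl ring, no such help was expected at C4, an unsubstituted methylene next to a C9 without an aryl group. The forecaster concluded that C2-C7 would stretch the further of the two at the transition state, and that C4-C7 would keep significant bonding. With both bonds stretched toward separation and the diene still unfinished, the transition state should be central.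

Turning to the energies, the level is ωB97M-V/def2-TZVP//B3LYP-D3(BJ)/def2-SVP in the gas phase and the energies are given in free energy (low modes after Grimme, 1 M), unless something else is named; a barrier is counted from the minimum at the reactant end of the path. In the calculation the climb to the saddle point comes out as a 52.1 kcal/mol barrier in free energy (low modes after Grimme, 1 M) above the minimum at the reactant end of the path at ωB97M-V/def2-TZVP//B3LYP-D3(BJ)/def2-SVP in the gas phase. The blind forecast of 46.0 kcal/mol for the barrier in free energy (low modes after Grimme, 1 M) above the minimum at the reactant end of the path at ωB97M-V/def2-TZVP//B3LYP-D3(BJ)/def2-SVP in the gas phase lies 6.1 kcal/mol under the calculated value. For the whole step the calculation arrives at a reaction energy in free energy (low modes after Grimme, 1 M) between the minima at the two ends of the path at ωB97M-V/def2-TZVP//B3LYP-D3(BJ)/def2-SVP in the gas phase that comes to 18.8 kcal/mol.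

The geometry comes next, beginning with the ketone, which has C2-C7 measuring 1.54 Å at the reactant end of the path and C4-C7 measuring 1.53 Å. On the methyl side the optimised structure has C2-C7 measuring 2.10 Å at the transition state. The forecast of 2.25 Å for C2-C7 is 0.15 Å longer than the calculated value and counts as a hit. On the methylene side the computed structure has C4-C7 measuring 2.14 Å. The forecast of 1.98 Å for C4-C7 is 0.16 Å shorter than the calculated value. Set side by side, C2-C7 at the transition state, 2.10 Å, is shorter than C4-C7, 2.14 Å.

Lengths alone leave the bonding of the saddle point open, and the remaining question is how far each bond has come. For this, the charges are IAO charges and the bond orders are of Wiberg's kind, in the IAO basis, at B3LYP-D3(BJ)/def2-SVP. The two bonds to C7 carry a C2-C7 bond order of 0.41 at the transition state and a C4-C7 bond order of 0.39. The four-carbon chain shows a C2-C6 bond order of 1.34, a C9-C4 bond order of 1.44 and a C6-C9 bond order of 1.38. The departing carbonyl group has a C7-O5 bond order of 2.24. On its carbon the calculation places a charge of 0.39 e on C7 at the reactant end of the path and a charge of 0.20 e on C7 at the transition state. The path runs in one stage, and along the path C4-C7 and C2-C7 change together. In terms of progress, C2-C7 has made 57% of its change in bond order at the transition state, and C4-C7 has made 59% of its change in bond order. The two breaking bonds have made 58% of their change in bond order on average. The blind forecast that the transition state would be central holds: this is a central transition state.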